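At the reactant end of the path, with every bond still as drawn, the molecule is `CC[B:3](CC)[CH2:1][C:6](C)=[O:8]`; the other end of the path is `CC[B:3](CC)[O:8][C:6](C)=[CH2:1]`. As drawn, from left to right, this step is a 1,3-shift of boron from carbon to oxygen in an alpha-boryl ketone.

In the reactant, B3 carries three carbon groups: two ethyl groups and the methylene carbon C1. C1 has two hydrogens and is also bonded to the carbonyl carbon C6, which bears a methyl group and is doubly bonded to O8. The reacting atoms form a chain that runs B3, C1, C6, O8, and at this end of the path the boron and the oxygen stand at its two ends with no bond between them. The two ethyl groups stay on B3 in both drawn structures, and the methyl group stays on C6. Neither the ethyl groups nor the methyl group appears among the bonds that change.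

Four bonds are concerned. B3-O8 forms, a new bond between the boron and the carbonyl oxygen. B3-C1 breaks, so the methylene carbon parts from boron. C1-C6 rises to a double bond, and C6-O8 drops to a single bond.

Read in the same way, the product again has three groups on B3: the two ethyl groups and now O8 in the place of C1. O8 stands between B3 and C6. C6 keeps its methyl group and is doubly bonded to C1, and C1 has become a terminal methylene, with its two hydrogens and C6 as its only other neighbour. The ketone carbonyl is gone, a carbon-carbon double bond stands in its place, and a single oxygen links boron to that double bond. Both structures are neutral, with the same atoms on each side. The three atoms C1, C6 and O8 form the unit across which boron moves: it leaves one end, C1, and arrives at the other, O8, while the middle atom C6 bears its methyl group on both sides.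

Energies are electronic, at B3LYP-D3(BJ)/def2-SVP in the gas phase, counted from the minimum at the reactant end of the path; how far a bond has come means the share made of its change in Wiberg bond order between the path's two ends. 8.2 kcal/mol up to the saddle point, -18.6 kcal/mol from end to end of the path. The saddle point has B3-O8 at 1.56 Å (bond order 0.72) and B3-C1 at 1.89 Å (bond order 0.55). 51%: so far, on the mean, the two forming and breaking bonds have come at the saddle point; over 32 steps of the class, computed alike, the median is 52%, and the middle eight tenths run from 50% to 54%: this step lies at the lower edge of that span, within a point of its end. Of these steps the half with a reaction energy of -14.0 kcal/mol or under has its saddle points at a median of 51%, the other half at 52%: within a point of each other: in this class the two halves do not part; this step is of the more downhill half. Three classes, computed alike and ordered by their median reaction energies, each with that median and, behind it, the median of how far the bonds have come at its saddle points: 153 steps of the kind a 1,3-dipolar cycloaddition of an azide to an alkyne: -66.5 kcal/mol, 22%; this step's own class, 32 steps: -14.0 kcal/mol, 52%; 382 steps of the kind a cheletropic loss of carbon monoxide from a cyclic ketone to a diene: +28.9 kcal/mol, 58%. Within 2 points of the median of this step's class: there lie eight of ten or more of its steps, and so much a next step of the class has to allow for.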